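What has to be known at the outset is what sits on the reacting atoms. The reaction as drawn is `C/[CH:3]=[CH:6]/[CH:1]=[CH:4]/C#N.CC(=O)[C:2]#[CH:5]>>CC(=O)[C:2]1=[CH:5][C@@H:4](C#N)[CH:1]=[CH:6][C@H:3]1C`. C3 carries a methyl group and C4 a cyano group, at the two ends of the diene. C2 carries the acetyl group, while its alkyne partner C5 carries only a hydrogen. Two bonds form, C3-C2 and C4-C5. C6-C1 rises to a double bond, C3-C6 and C1-C4 drop to single bonds, and C2-C5 drops to a double bond.

As drawn, from left to right, this step is a Diels-Alder reaction with an alkyne as the dienophile.

Turning an acyl group about its bond to the alkyne carbon can give more than one saddle point, and only one of them is given here, so its barrier is not shown to be the lowest; in a check of twelve reactions of ester and ketone alkynes (b3lyp-d3bj with def2-svp, three starts each, one group turned) two or three were found, the next about as high as the lowest on ten.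

What should the structures alone lead one to expect? The forecaster reasoned that the alkyne with its acetyl group would be a good acceptor, but that the cyano group would pull density out of the diene. The forecaster mistakenly judged that the methyl group would make C3 the richer end of the diene, when in fact the richer end is C4, and so expected that C3 would prefer to meet C5. It reasoned from that mistaken premise that a bond from C3 to C2 would be the poorer orbital match, with the methyl group right beside the acetyl group. The barrier should then stand above that of a better matched pair. For the energy of the whole step, the forecaster expected a strong release, with two pi bonds traded for two new single bonds. It expected the remaining ring double bond at the acetyl group to stay conjugated with that group.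

How high is the barrier, then? As for the terms of the count, unless the sentence names something else, read every energy as electronic energy at ωB97M-V/def2-TZVP on geometries from B3LYP-D3(BJ)/def2-SVP in the gas phase and every barrier as measured from the separated molecules. The calculation gives an 18.2 kcal/mol barrier at ωB97M-V/def2-TZVP//B3LYP-D3(BJ)/def2-SVP in the gas phase, in electronic energy, above the separated molecules. The blind forecast of 27.0 kcal/mol for the barrier in electronic energy above the separated molecules at ωB97M-V/def2-TZVP//B3LYP-D3(BJ)/def2-SVP in the gas phase turned out 8.8 kcal/mol too high.

Must the count start from the separated molecules? The two partners also form a complex, and from that minimum the climb comes out as a 20.8 kcal/mol barrier at ωB97M-V/def2-TZVP//B3LYP-D3(BJ)/def2-SVP in the gas phase, in electronic energy, above the complex of the two partners. How far apart do the two zeros lie? Counted from the complex of the two partners the barrier in electronic energy at B3LYP-D3(BJ)/def2-SVP in the gas phase is 4.2 kcal/mol higher than counted from the separated molecules. The depth of the complex is no sharp number here: in a double-zeta basis close partners borrow each other's basis functions, and that lowers both the complex and the transition state by a few kcal/mol against the separated molecules.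

What happens when the same structures go to other levels? The barrier in electronic energy above the separated molecules in the gas phase, always with the saddle point and the minima on both sides as optimised at B3LYP-D3(BJ)/def2-SVP, comes to 12.2 kcal/mol at B3LYP-D3(BJ)/def2-SVP, 21.3 kcal/mol at B3LYP/6-31G(d), 11.4 kcal/mol at B3LYP-D3(BJ)/6-31G(d), 17.9 kcal/mol at M06-2X/def2-TZVP and 18.2 kcal/mol at ωB97M-V/def2-TZVP. Each of these needs setting against the level that made the geometries. Set against B3LYP-D3(BJ)/def2-SVP, B3LYP/6-31G(d)//B3LYP-D3(BJ)/def2-SVP raises the barrier, counted from the separated molecules, by 9.1 kcal/mol; both barriers are in electronic energy in the gas phase. In the next case, set against B3LYP-D3(BJ)/def2-SVP, B3LYP-D3(BJ)/6-31G(d)//B3LYP-D3(BJ)/def2-SVP moves the barrier, counted from the separated molecules, by 0.8 kcal/mol: the two values count as about the same; both barriers are in electronic energy in the gas phase. In the remaining case, set against B3LYP-D3(BJ)/def2-SVP, M06-2X/def2-TZVP//B3LYP-D3(BJ)/def2-SVP raises the barrier, counted from the separated molecules, by 5.7 kcal/mol; both barriers are in electronic energy in the gas phase.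

And if a continuum surrounds the molecules? Going from the gas phase to a conductor-like polarizable continuum model of acetonitrile at B3LYP-D3(BJ)/def2-SVP, in electronic energy, raises the barrier, counted from the separated molecules, by 1.9 kcal/mol. With a second model of that solvent, going from the gas phase to the SMD (solvation model based on density) continuum model of acetonitrile at B3LYP-D3(BJ)/def2-SVP, in electronic energy, raises the barrier, counted from the separated molecules, by 2.1 kcal/mol. For the other solvent on hand, going from the gas phase to the SMD (solvation model based on density) continuum model of toluene at B3LYP-D3(BJ)/def2-SVP, in electronic energy, raises the barrier, counted from the separated molecules, by 1.8 kcal/mol.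

Where does the step lead? The path ends with a reaction energy of -58.5 kcal/mol at ωB97M-V/def2-TZVP//B3LYP-D3(BJ)/def2-SVP in the gas phase, in electronic energy, between the minima at the two ends of the path. The geometries' own level returns a reaction energy of -56.5 kcal/mol at B3LYP-D3(BJ)/def2-SVP in the gas phase, in electronic energy, between the minima at the two ends of the path. The remaining count stands at a reaction energy of -61.0 kcal/mol at ωB97M-V/def2-TZVP//B3LYP-D3(BJ)/def2-SVP in the gas phase, in electronic energy, between the separate, relaxed molecules of the two sides. The blind forecast of -44.0 kcal/mol for the reaction energy in electronic energy between the separate, relaxed molecules of the two sides at ωB97M-V/def2-TZVP//B3LYP-D3(BJ)/def2-SVP in the gas phase turned out 17.0 kcal/mol too high.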